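Question: when the four-membered ring of `C[Si](C)(C)[C@@H]1C(=O)C=C1F` opens, how high is the barrier on the path to the Z-alkene, and how high on the path to the E-alkene?

Answer. The labelled ring, `C[Si](C)(C)[C@@H:6]1[C:2](=O)[CH:9]=[C:4]1F`, holds four carbon atoms: C2, C6, C4 and C9. C6 carries the trimethylsilyl group and a hydrogen. C2, bonded to C6, is the carbonyl carbon. C4, on the other side of C6, carries the fluorine and is double-bonded to C9, which carries a hydrogen. C9 is joined to C2, and this closes the ring.

On opening, C2-C6 breaks. C2-C9 rises to a double bond, C4-C6 rises to a double bond, and C9-C4 drops to a single bond. C2 then stands double-bonded to both C9 and its oxygen. Both paths share these four bond changes, and they part at the geometry of the new C4-C6 double bond. The Z-alkene path is `C[Si](C)(C)[C@@H:6]1[C:2](=O)[CH:9]=[C:4]1F>>C[Si](C)(C)/[CH:6]=[C:4](\F)[CH:9]=[C:2]=O`, and the E-alkene path is `C[Si](C)(C)[C@H:6]1[C:2](=O)[CH:9]=[C:4]1F>>C[Si](C)(C)/[CH:6]=[C:4](/F)[CH:9]=[C:2]=O`. The starting rings in these drawings are mirror images, but either enantiomer can take either path. In `C[Si](C)(C)/[CH:6]=[C:4](\F)[CH:9]=[C:2]=O` the trimethylsilyl group stands on the side of the fluorine. In `C[Si](C)(C)/[CH:6]=[C:4](/F)[CH:9]=[C:2]=O` it stands on the side of C9.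

The forecaster reasoned that the hydrogen and the silyl group on C6 would rotate in opposite senses on the two paths. It thought that the E-alkene path would turn the silyl group inward toward the forming ketene and that the Z-alkene path would turn it outward. An inward silyl group would have to brush past the C2 carbonyl unit, and that contact should carry a cost. The forecaster judged that electronics at the breaking bond would count for more. It reasoned that the low-lying empty antibonding orbital of the carbon-silicon bond would stabilize the breaking bond once turned inward. The forecaster thought that the C2 carbonyl would enhance this effect. The forecaster expected that the E-alkene path would have the lower barrier, and it guessed a size for the gap.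

What follows is electronic energy at ωB97M-V/def2-TZVP on geometries from B3LYP-D3(BJ)/def2-SVP in the gas phase wherever nothing else is named, with each barrier counted from the reactant at its lowest located minimum. The blind forecast that the E-alkene path would have the lower barrier holds: the barrier in electronic energy above the reactant at its lowest located minimum at ωB97M-V/def2-TZVP//B3LYP-D3(BJ)/def2-SVP in the gas phase on the Z-alkene path, 24.0 kcal/mol, is higher than that on the E-alkene path, 20.7 kcal/mol. As for the size of the gap, the blind forecast of 3.0 kcal/mol for the gap by which the E-alkene path would lie below the other, both barriers taken in electronic energy above the reactant at its lowest located minimum at ωB97M-V/def2-TZVP//B3LYP-D3(BJ)/def2-SVP in the gas phase, came out 0.3 kcal/mol too small, which counts as a hit.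

With the two paths side by side, the barrier in electronic energy above the reactant at its lowest located minimum at ωB97M-V/def2-TZVP//B3LYP-D3(BJ)/def2-SVP in the gas phase of the Z-alkene path lies 3.3 kcal/mol above that of the E-alkene path, and the E-alkene path is favoured over the Z-alkene path, of the paths computed.

Next come the saddle points. Bond orders are Wiberg bond orders in the IAO basis, at B3LYP-D3(BJ)/def2-SVP. The transition state is central in both paths. Along the breaking bond, the two paths are about the same in the C2-C6 distance and the share of its change in bond order that C2-C6 has made, all at the transition state.

For the ring against its two open forms, the reaction energy in electronic energy between the separate, relaxed molecules of the two sides at ωB97M-V/def2-TZVP//B3LYP-D3(BJ)/def2-SVP in the gas phase on the Z-alkene path, -3.8 kcal/mol, is lower than that on the E-alkene path, -2.6 kcal/mol.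

Finally, the barrier in electronic energy above the reactant at its lowest located minimum at B3LYP-D3(BJ)/def2-SVP in the gas phase on the E-alkene path, 18.2 kcal/mol, is lower than that on the Z-alkene path, 20.8 kcal/mol.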